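The bonds to be made and broken in this case are read from the labelled reaction: `FC(F)(F)c1cccc[n:5]1.C[C:9](=[O:1])[O:2][OH:7]>>FC(F)(F)c1cccc[n+:5]1[O-:7].C[C:9]([OH:1])=[O:2]`. As drawn, from left to right, this step is an oxidation of a pyridine at nitrogen to its N-oxide by a peracid.

On the product side two bonds are new, N5-O7 and H7-O1, and two bonds of the reactants are gone, O7-H7 and O7-O2. The pyridine is a six-membered ring with N5 as its one nitrogen atom. Of the two ring carbons joined to N5, one carries a trifluoromethyl group and the other a hydrogen atom, and N5 itself has no third substituent and no formal charge. The peracid is peracetic acid, in which C9 bears a methyl group, O1 through a double bond and O2 through a single bond. From O2 the chain runs on to O7, which carries H7. O7 leaves O2 and becomes bonded to N5, while H7 passes from O7 to O1. At the carbon of the acid, C9-O1 drops to a single bond and O2-C9 rises to a double bond. The products are the oxide of the pyridine and acetic acid. In the oxide, N5 carries a formal positive charge and O7, bonded to N5 alone, a formal negative charge, and the molecule as a whole is neutral. In the acetic acid, O1 is the hydroxyl oxygen and O2 the carbonyl oxygen.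

All energies are electronic energies in the gas phase; one set of geometries, optimised at B3LYP-D3(BJ)/def2-SVP, serves both levels; a reaction energy is the difference between the separate, relaxed molecules of the two sides. At B3LYP-D3(BJ)/def2-SVP this step's reaction energy is -22.5 kcal/mol; at ωB97M-V/def2-TZVP it is -17.4 kcal/mol, a shift of +5.1 kcal/mol. For this class (58 counted steps), shifts run from +3.8 kcal/mol to +5.0 kcal/mol in eight cases of ten, with a median of +4.1 kcal/mol; among those counted, this step lies over that span. For a further step in this class, the class's rule gives that step's reaction energy at ωB97M-V/def2-TZVP as the one at B3LYP-D3(BJ)/def2-SVP plus 4.1 kcal/mol, usually to within 0.9 kcal/mol, that span's farthest reach from its median; such a margin covers the move from one level to the other and says nothing of the error left at the second. For this step the rule yields -22.5 kcal/mol plus 4.1 kcal/mol, that is -18.4 kcal/mol; the value computed at ωB97M-V/def2-TZVP is -17.4 kcal/mol; the two values lie 1.0 kcal/mol apart, outside the margin.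

How often such an estimate holds was counted on some computed cases of the class; for further cases it may hold less often.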